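What the forecaster could see were the structures of the two molecules, the bonds that change, the level and the medium, and none of the numbers of the calculation. The reaction as drawn is `N#Cc1cccc([N:3]=[N+:8]=[N-:4])c1.CC(=O)[C:9](C)=[CH2:2]>>CC(=O)[C@@:9]1(C)[N:3](c2cccc(C#N)c2)[N:8]=[N:4][CH2:2]1`.

As drawn, from left to right, this step is a 1,3-dipolar cycloaddition of an azide to an alkene. Partner A is `N#Cc1cccc([N:3]=[N+:8]=[N-:4])c1`, which bears N3, N4 and N8, and partner B is `[CH2:2]=[C:9](C)C(C)=O`, which bears C2 and C9. Two bonds form, N3-C9 and N4-C2, in the same step. As drawn, N3-N8 drops to a single bond and C9-C2 drops to a single bond. In the product, N3, N8, N4, C2 and C9 make up a ring of five atoms. N3 bears the aryl group with its cyano group, C9 bears a methyl group and the acetyl group, and C2 is the methylene end of the former alkene.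

From these structures the forecaster reasoned that the acetyl group pulled density out of the alkene, and that the azide would donate into it. The forecaster mistook N4 for the nucleophilic end, which in an azide is the substituted nitrogen, here N3, and judged C2 to be the electrophilic end of the alkene. N4-C2 was therefore expected to be the shorter of the two forming bonds at the transition state. N3-C9 was expected to stay stretched, since N3 carried the aryl group and was thought, on the same mistaken premise, the less nucleophilic end, and since C9 would become quaternary. The forecaster reasoned that the cyano group would make the azide a slightly poorer donor. The forecaster expected a further cost from the substitution at C9 and an entropic penalty for bringing two molecules into one cyclic arrangement. The forecaster inferred a figure for the barrier in free energy from these costs. The forecaster concluded that the transition state would stand at a central position on the path, with the azide bent toward its product geometry.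

The calculation locates a saddle point with a single imaginary frequency of 375i cm-1, and the path runs in one stage. At the transition state the reacting atoms form a ring of five atoms, and the arrangement is s-trans: the non-reacting carbonyl group on C9 has its oxygen on the side of its bond to C9 away from the double bond C9-C2. The optimised structure has an N4-C2 distance of 2.00 Å at the transition state. The forecast of 2.12 Å for N4-C2 came out 0.12 Å too long, which counts as a hit. The other new bond stands at an N3-C9 distance of 2.23 Å. The forecast of 2.40 Å for N3-C9 came out 0.17 Å too long. The closed ring of the product has an N3-C9 distance of 1.48 Å at the product end of the path and an N4-C2 distance of 1.47 Å. Of the stretching of the two forming bonds in the imaginary mode, N3-C9 makes up 29%.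

The next question is how far the bonds have come. The bond orders are of Wiberg's kind, in the IAO basis and the charges are IAO charges, at B3LYP-D3(BJ)/def2-SVP. The two new contacts carry an N3-C9 bond order of 0.27 at the transition state and an N4-C2 bond order of 0.45. Inside the partners the same structure has an N3-N8 bond order of 1.38, a C9-C2 bond order of 1.44 and an N8-N4 bond order of 2.06. N3-C9 stands at 28% of its change in bond order, and N4-C2 stands at 45% of its change in bond order. On average the two forming bonds stand at 37% of their change in bond order, and the structure has a synchronicity of 0.77 at the transition state. The blind forecast that the transition state would be central does not hold: the saddle point is early.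

The energies come last. Energies are given in free energy (harmonic, 1 M) at ωB97M-V/def2-TZVP//B3LYP-D3(BJ)/def2-SVP in the gas phase and a barrier is counted from the separated molecules, unless something else is named. The whole step has a -13.8 kcal/mol reaction energy at ωB97M-V/def2-TZVP//B3LYP-D3(BJ)/def2-SVP in the gas phase, in free energy (harmonic, 1 M), between the separate, relaxed molecules of the two sides. The climb to the saddle point can be split into what each partner pays to take on its shape and what the two regain from each other. The 23.6 kcal/mol of electronic energy to distort partner A, the 7.7 kcal/mol of electronic energy to distort partner B and the electronic interaction energy of -22.0 kcal/mol between them add up to the barrier of 9.3 kcal/mol in electronic energy above the separated molecules at B3LYP-D3(BJ)/def2-SVP in the gas phase. The climb that counts for the convention named above comes to a barrier of 28.3 kcal/mol at ωB97M-V/def2-TZVP//B3LYP-D3(BJ)/def2-SVP in the gas phase, in free energy (harmonic, 1 M), above the separated molecules. The blind forecast of 28.0 kcal/mol for the barrier in free energy (harmonic, 1 M) above the separated molecules at ωB97M-V/def2-TZVP//B3LYP-D3(BJ)/def2-SVP in the gas phase came out 0.3 kcal/mol too low, which counts as a hit.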